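`O=[C:3]=[C:9](F)F.CC[C:7]#[C:2]CC(C)C`

Two bonds have to be made: C9-C7 and C3-C2. Nothing is drawn as broken. I write the whole change down with its labels: `O=[C:3]=[C:9](F)F.CC[C:7]#[C:2]CC(C)C>>CC[C:7]1=[C:2](CC(C)C)[C:3](=O)[C:9]1(F)F`.

I read the left side. C3 carries the oxygen and is double-bonded to C9. C9 carries two fluorines. In the other molecule, C7 and C2 share a triple bond. C7 bears an ethyl group. C2 bears an isobutyl group.

Now the right side. C9 is joined to C7, and C3 is joined to C2. C3 now stands between C2 and C9, and C9 stands between C3 and C7. So the labelled carbons close a ring. The product is drawn with a four-membered ring, and that ring holds a ketone. C9 keeps both fluorines, and C3 keeps its oxygen. C9-C3 drops to a single bond. C2-C7 is triple on the left and double on the right.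

As drawn, from left to right, this step is a [2+2] cycloaddition of a ketene with an alkyne to a cyclobutenone.

The drawing gives me the atoms and none of the energies. Two things stay open: how high the climb is, and how the two new bonds share the change between them. I fix the terms now. Unless something else is named, barriers are counted from the complex of the two partners and given in electronic energy, in the gas phase, at B3LYP-D3(BJ)/def2-SVP. The charges are IAO charges and the bond orders are of Wiberg's kind, in the IAO basis.

I follow the path from the reactant end. I watch two pairs of atoms: C9 with C7, and C3 with C2. At 2% of the stretch of the path in which the bonds change, the electronic energy at B3LYP-D3(BJ)/def2-SVP in the gas phase is 2.7 kcal/mol above the complex of the two partners, with C9-C7 at 2.94 Å (bond order 0.01), C3-C2 at 2.40 Å (0.11).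

Where on the path does the transition state lie? The transition state is reached at 19% of the stretch of the path in which the bonds change.

How high is that saddle point? The climb comes out as a barrier that comes to 5.0 kcal/mol above the complex of the two partners, in electronic energy at B3LYP-D3(BJ)/def2-SVP in the gas phase. Beside it stands a barrier that comes to 6.4 kcal/mol above the complex of the two partners, in electronic energy at ωB97M-V/def2-TZVP//B3LYP-D3(BJ)/def2-SVP in the gas phase.

Which of the two new bonds has come further there? C3-C2 is further along than C9-C7 at the transition state.

And how far have C9-C7 and C3-C2 come by then, counted in bond order? At the transition state the two forming bonds stand, on average, at 21% of their change in bond order; under 40% counts as early and over 60% as late, so it is early; the per cent of the stretch measures something else, the place on the way.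

Do the two new bonds change in one go, or one after the other? Along the path C3-C2 changes before C9-C7.

When does each reach the middle of its change? C3-C2 reaches half of its change at 23% of the stretch of the path in which the bonds change, and C9-C7 reaches half of its change at 69% of that stretch.

The path has a single stage.

I turn back to C9-C7 and C3-C2. At 100% of the stretch of the path in which the bonds change, the electronic energy at B3LYP-D3(BJ)/def2-SVP in the gas phase is 33.9 kcal/mol below the complex of the two partners, with C9-C7 at 1.63 Å (bond order 0.89), C3-C2 at 1.48 Å (0.99). From the point at 100% of that stretch the energy has 32.2 kcal/mol yet to fall to the minimum at the product end of the path. The calculation gives a -66.1 kcal/mol reaction energy between the minima at the two ends of the path, in electronic energy at B3LYP-D3(BJ)/def2-SVP in the gas phase.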